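Student: When a paper quotes a barrier for a step like this one, how far does that number depend on the level it was obtained at?

Let us begin with the molecule, `C[O:4][C:2](=[O:1])[CH:5]=[CH2:6]`. The carbonyl carbon C2 carries three neighbours: the carbonyl oxygen O1, the methoxy oxygen O4, and the vinyl carbon C5. C5 is doubly bonded to the terminal methylene carbon C6. O4 bears a methyl group on its other side, and that methyl group stays on O4 throughout.

Now look at the product, `C[O:4][CH2:6][CH:5]=[C:2]=[O:1]`. The methoxy group has moved from one end of the three-carbon chain to the other. C6-O4 forms, and O4-C2 breaks. In the chain itself, C6-C5 drops to a single bond, and C5-C2 rises to a double bond. What remains at C2 is a carbon with two double bonds, one to C5 and one to O1. C6 has become a methylene carbon carrying the methoxy group.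

At the saddle point the atoms O4, C2, C5 and C6 make up a ring of four. O1 stands outside this ring, attached to C2.

The saddle point and the minima on both sides of it were optimised at B3LYP-D3(BJ)/def2-SVP, and each of the other levels is a single point on those structures. Two questions are open. How high is the barrier at each level? And by how much does each of the other levels differ from the geometry's own level?

Before any energy, the convention: the level is B3LYP-D3(BJ)/def2-SVP in the gas phase and the energies are given in electronic energy, unless something else is named; a barrier is counted from the minimum at the reactant end of the path.

Now the barriers. In the calculation, keeping the structures of the saddle point and of the minima on both sides as B3LYP-D3(BJ)/def2-SVP gave them, the barrier in electronic energy above the minimum at the reactant end of the path in the gas phase is 65.0 kcal/mol at B3LYP-D3(BJ)/def2-SVP, 65.5 kcal/mol at B3LYP/def2-SVP, 69.8 kcal/mol at M06-2X/def2-TZVP and 66.8 kcal/mol at ωB97M-V/def2-TZVP.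

The reaction energies come next, in the same order of levels. At the geometry's own level the step has a reaction energy of 25.1 kcal/mol in electronic energy between the minima at the two ends of the path at B3LYP-D3(BJ)/def2-SVP in the gas phase. The next level yields a reaction energy of 25.1 kcal/mol in electronic energy between the minima at the two ends of the path at B3LYP/def2-SVP//B3LYP-D3(BJ)/def2-SVP in the gas phase. The third level comes with a reaction energy of 23.5 kcal/mol in electronic energy between the minima at the two ends of the path at M06-2X/def2-TZVP//B3LYP-D3(BJ)/def2-SVP in the gas phase. The fourth level leaves a reaction energy of 24.2 kcal/mol in electronic energy between the minima at the two ends of the path at ωB97M-V/def2-TZVP//B3LYP-D3(BJ)/def2-SVP in the gas phase.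

That brings us to your question proper, the shifts of the barrier against the geometry's own level. For the level that shares its basis set, going from B3LYP-D3(BJ)/def2-SVP to B3LYP/def2-SVP//B3LYP-D3(BJ)/def2-SVP, in electronic energy in the gas phase, moves the barrier, counted from the minimum at the reactant end of the path, by 0.5 kcal/mol, which counts as about the same. For the next one, going from B3LYP-D3(BJ)/def2-SVP to M06-2X/def2-TZVP//B3LYP-D3(BJ)/def2-SVP, in electronic energy in the gas phase, raises the barrier, counted from the minimum at the reactant end of the path, by 4.8 kcal/mol. And for the remaining level, going from B3LYP-D3(BJ)/def2-SVP to ωB97M-V/def2-TZVP//B3LYP-D3(BJ)/def2-SVP, in electronic energy in the gas phase, raises the barrier, counted from the minimum at the reactant end of the path, by 1.8 kcal/mol.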